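The bonds that have to go in `CC[C@@:6]1(CC(=O)OC)[CH2:3][C:4](=O)[O:8]1>>CC[C:6](CC(=O)OC)=[O:8].O=[C:4]=[CH2:3]` are C3-C6 and O8-C4, and both break in the same step. C3-C4 rises to a double bond, and C6-O8 rises to a double bond as well. No bond forms between atoms that start apart. One molecule goes in and two come out.

As drawn, from left to right, this step is a [2+2] cycloreversion of a beta-lactone to a ketene and a carbonyl compound.

The starting material, with its labels, is `CC[C@@:6]1(CC(=O)OC)[CH2:3][C:4](=O)[O:8]1`. Its core is a four-membered lactone ring made of three carbons and one oxygen. Going round that ring from the methylene, the atoms are C3, C4, O8 and C6, and then C3 again. C3 is a plain ring methylene with two hydrogens and no other group on it. C4 is the lactone carbonyl carbon: it holds an oxygen by a double bond outside the ring, and it is joined to C3 and to the ring oxygen O8. O8 links C4 to C6.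

All the substituents of the ring stand on C6, which has no hydrogen. Beside its ring bonds to C3 and O8, it bears an ethyl group and a methylene that leads on to a methyl ester. C6 is drawn as a stereocentre. The ester group stands one carbon away from C6, and none of its bonds changes in this step.

Now follow the two cuts through the ring. The ketene takes C3 and C4, and the other product takes C6 and O8. On one side this gives `CC[C:6](CC(=O)OC)=[O:8]`, a ketone. Its carbonyl carbon is C6, its carbonyl oxygen is O8, and C6 keeps the ethyl group and the methylene that leads to the ester. C6 is no stereocentre in this product, as it now carries three groups. On the other side this gives `O=[C:4]=[CH2:3]`, the parent ketene. C3 is still a methylene with its two hydrogens, and C4 still holds the oxygen it carried in the ring. Every group on the ring apart from that oxygen leaves with the ketone.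

At B3LYP-D3(BJ)/def2-SVP in the gas phase: electronic energies, counted from the minimum at the reactant end of the path; a bond's progress is the share made of its change in Wiberg bond order between the path's two ends. The barrier comes to 50.1 kcal/mol, the reaction energy to +21.0 kcal/mol. The saddle point in numbers: C3-C6 2.33 Å (bond order 0.32) and O8-C4 1.67 Å (bond order 0.55). 58%: so far, on the mean, the two breaking bonds have come at the saddle point; over 143 steps of the class, computed alike, the median is 62%, and the middle eight tenths run from 55% to 68%: this step lies inside that span. These steps split at their median reaction energy, +25.4 kcal/mol: the less uphill half has its saddle points at a median of 57%, the other half at 65%: in this class the bonds have come less far at the saddle points of the less uphill steps; this step is of the less uphill half. Beside two other classes computed alike, from the most downhill on, each with its median reaction energy and the median of how far the bonds have come at its saddle points: 405 steps of the kind a 1,3-dipolar cycloaddition of a sulfine (a thiocarbonyl oxide) to an alkyne: -57.5 kcal/mol, 30%; 342 steps of the kind a [2+2] cycloaddition of a ketene with a carbonyl compound to a beta-lactone: -30.7 kcal/mol, 34%; this step's own class, 143 steps: +25.4 kcal/mol, 62%. In this step's class the bonds have come within 7 points of the class's median in eight of ten or more of the steps: so much to allow for on a next step of the class; less far the less uphill that next step is. At the more reliable ωB97M-V/def2-TZVP the median reaction energy for the 1,3-dipolar cycloaddition of a sulfine to an alkyne would be about -50 kcal/mol in place of -57.5 kcal/mol.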